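Student: How high is the barrier of this step, and what does the number depend on?

Tutor: Look at the drawn structures. The reactant is `C[N:9](/[C:1](O)=[CH:5]/N)[CH2:6][NH2:7]`. N9 bears a methyl group, the methylene C6 and the carbon C1. C1 carries a hydroxyl group and is doubly bonded to C5, which carries an amino group. C6 carries N7, and N7 holds the hydrogen H7.

The products are `[NH:7]=[CH2:6]` and `C/[N:9]=[C:1](/O)[CH2:5]N`. To get there, H7 leaves nitrogen and arrives on carbon: N7-H7 breaks and C5-H7 forms. C6-N9 breaks, and that sets the small imine free. C6-N7 rises to a double bond, N9-C1 rises to a double bond, and C1-C5 drops to a single bond. At the saddle point the reacting atoms H7, N7, C6, N9, C1 and C5 form a ring of six atoms.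

The saddle point and the minima on both sides were optimised at B3LYP-D3(BJ)/def2-SVP; every other level is a single point on those geometries. A word on conventions: energies are given in electronic energy at B3LYP-D3(BJ)/def2-SVP in the gas phase, unless something else is named, and a barrier is counted from the minimum at the reactant end of the path.

What does going to another level do to the barrier? Begin with the dispersion term: at B3LYP-D3(BJ)/def2-SVP, in electronic energy, the D3(BJ) dispersion term lowers the barrier, counted from the minimum at the reactant end of the path, by 2.0 kcal/mol. Next comes a level with another basis set: set against B3LYP-D3(BJ)/def2-SVP, M06-2X/def2-TZVP//B3LYP-D3(BJ)/def2-SVP raises the barrier, counted from the minimum at the reactant end of the path, by 5.0 kcal/mol, both in electronic energy in the gas phase. For the remaining level, set against B3LYP-D3(BJ)/def2-SVP, ωB97M-V/def2-TZVP//B3LYP-D3(BJ)/def2-SVP raises the barrier, counted from the minimum at the reactant end of the path, by 4.5 kcal/mol, both in electronic energy in the gas phase.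

How high, then, are the barriers themselves? Here is the answer to your question: keeping the structures of the saddle point and of the minima on both sides as B3LYP-D3(BJ)/def2-SVP gave them, the barrier in electronic energy above the minimum at the reactant end of the path in the gas phase is 45.2 kcal/mol at B3LYP-D3(BJ)/def2-SVP, 47.2 kcal/mol at B3LYP/def2-SVP, 50.2 kcal/mol at M06-2X/def2-TZVP and 49.7 kcal/mol at ωB97M-V/def2-TZVP.

And what separates the two ends of the path? The geometry's own level yields an 11.6 kcal/mol reaction energy in electronic energy between the minima at the two ends of the path at B3LYP-D3(BJ)/def2-SVP in the gas phase. With the dispersion term left out there is an 11.1 kcal/mol reaction energy in electronic energy between the minima at the two ends of the path at B3LYP/def2-SVP//B3LYP-D3(BJ)/def2-SVP in the gas phase. The next single point comes out as a 12.5 kcal/mol reaction energy in electronic energy between the minima at the two ends of the path at M06-2X/def2-TZVP//B3LYP-D3(BJ)/def2-SVP in the gas phase. The remaining one has a 10.6 kcal/mol reaction energy in electronic energy between the minima at the two ends of the path at ωB97M-V/def2-TZVP//B3LYP-D3(BJ)/def2-SVP in the gas phase.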